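Which bonds have to be made and broken in `COC(=O)C[N+:1](=[CH2:3])[O-:8].C[C:5]#[CH:2]>>COC(=O)C[N:1]1[CH2:3][CH:2]=[C:5](C)[O:8]1`, what sits at the reacting atoms, and how high is the barrier of this step? The step drawn here, read from left to right, is a 1,3-dipolar cycloaddition of a nitrone to an alkyne. Two new bonds have to be made, C3-C2 and O8-C5, and no bond breaks outright: C3-N1 drops to a single bond and C2-C5 drops to a double bond. N1-O8 is drawn as a single bond on both sides of the arrow. The nitrone has N1 at its centre, with a formal positive charge. N1 is doubly bonded to C3, a methylene end with two hydrogens, and singly bonded to O8, which bears the formal negative charge and is bonded to nothing else. The third substituent on N1 is a methylene carbon that links it to the carbonyl carbon of a methyl ester group; this ester lies outside the reacting atoms and keeps all its bonds. The alkyne is propyne: C2 is its terminal carbon, with one hydrogen, and C5 is its inner carbon, with the methyl group. The pairing as drawn joins the methylene end C3 to the hydrogen-bearing C2, and the oxygen O8 to the methyl-bearing C5. At the saddle point the reacting atoms N1, C3, C2, C5 and O8 form a ring of five atoms. The product has a new five-membered ring in which N1, now neutral, keeps the ester side chain, C3 is a ring methylene, O8, now neutral, links N1 to C5, and the double bond between C2 and C5 bears the hydrogen and the methyl group. Geometries from B3LYP-D3(BJ)/def2-SVP; on them electronic energies in the gas phase, barriers from the separated molecules. This step's barrier reads 11.5 kcal/mol at M06-2X/def2-TZVP and 10.9 kcal/mol at ωB97M-V/def2-TZVP, a move by -0.6 kcal/mol. For that change the class's median is -1.2 kcal/mol over 194 steps computed alike; eight of ten lie between -1.9 kcal/mol and -0.8 kcal/mol; this step lies over the upper end of that span. In eight of ten or more of these steps the class's median, added to the barrier at M06-2X/def2-TZVP, gave the barrier at ωB97M-V/def2-TZVP to within 0.7 kcal/mol: on a next step of the class computed alike allow for that much. Held against this step: the sum, 10.3 kcal/mol, lies 0.6 kcal/mol from the barrier at ωB97M-V/def2-TZVP, 10.9 kcal/mol: inside the allowance.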